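How high is the barrier of this step, and what do I quote when one saddle point carries several numbers?

Look at the drawing first: `COC(=O)[C:9](S(C)(=O)=O)=[N+:1]=[N-:8].C1[CH:5]=[CH:3]1>>COC(=O)[C@@:9]1(S(C)(=O)=O)[N:1]=[N:8][C@@H:3]2C[C@H:5]12`. C9 carries an ester group and a methylsulfonyl group, and it is bonded to the nitrogen pair N1 and N8. C3 and C5 are the doubly bonded carbons of a three-membered ring, and the third ring atom is a methylene carbon. C9-C5 forms and N8-C3 forms, so a five-membered ring closes onto the three-membered ring. C5-C3 drops to a single bond, and C9-N1 drops to a single bond.

The step drawn here, read from left to right, is a 1,3-dipolar cycloaddition of a diazo compound to an alkene.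

From the structures alone, the forecaster reasoned that the two groups on C9 would leave the dipole electron-poor. It reasoned that the filled pi orbital of the alkene should feed the empty orbital of the dipole. The forecaster thought that bending C3 and C5 toward pyramidal geometry should cost very little because the ring had already distorted them. For the whole step, the forecaster expected a negative reaction energy, and it reasoned that two sigma bonds would replace two pi bonds. It also expected energy to come free as C3 and C5 became tetrahedral. Against that, it expected a cost from the stabilisation lost by the diazo compound and from the quaternary C9.

Every energy needs a convention. The setting, unless another is named: electronic energy, ωB97M-V/def2-TZVP//B3LYP-D3(BJ)/def2-SVP, the gas phase, with a barrier measured from the separated molecules. There the calculation gives a barrier of 12.8 kcal/mol above the separated molecules, in electronic energy at ωB97M-V/def2-TZVP//B3LYP-D3(BJ)/def2-SVP in the gas phase. The blind forecast of 9.0 kcal/mol for the barrier in electronic energy above the separated molecules at ωB97M-V/def2-TZVP//B3LYP-D3(BJ)/def2-SVP in the gas phase lies 3.8 kcal/mol under the calculated value.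

Now go through the kinds of energy. With the vibrational ground state included, the saddle point stands at a barrier of 14.1 kcal/mol above the separated molecules, in electronic energy with zero-point energy at ωB97M-V/def2-TZVP//B3LYP-D3(BJ)/def2-SVP in the gas phase. Enthalpy brings a barrier of 13.3 kcal/mol above the separated molecules, in enthalpy at ωB97M-V/def2-TZVP//B3LYP-D3(BJ)/def2-SVP in the gas phase.

The free energy of activation is the gap in free energy between the saddle point and the starting state, the quantity that enters a rate constant.

The calculation has a barrier of 26.5 kcal/mol above the separated molecules, in free energy (harmonic, 1 atm) at ωB97M-V/def2-TZVP//B3LYP-D3(BJ)/def2-SVP in the gas phase. The treatment of low modes gives a barrier of 26.7 kcal/mol above the separated molecules, in free energy (low modes after Grimme, 1 atm) at ωB97M-V/def2-TZVP//B3LYP-D3(BJ)/def2-SVP in the gas phase. The other standard state brings a barrier of 24.6 kcal/mol above the separated molecules, in free energy (harmonic, 1 M) at ωB97M-V/def2-TZVP//B3LYP-D3(BJ)/def2-SVP in the gas phase. Both changes at once give a barrier of 24.8 kcal/mol above the separated molecules, in free energy (low modes after Grimme, 1 M) at ωB97M-V/def2-TZVP//B3LYP-D3(BJ)/def2-SVP in the gas phase.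

Next, the starting point of the count. The two partners also form a complex, and a count can begin at that minimum. From there the calculation has a barrier of 18.1 kcal/mol above the complex of the two partners, in electronic energy at ωB97M-V/def2-TZVP//B3LYP-D3(BJ)/def2-SVP in the gas phase. Its free-energy counterpart is a barrier of 20.6 kcal/mol above the complex of the two partners, in free energy (harmonic, 1 M) at ωB97M-V/def2-TZVP//B3LYP-D3(BJ)/def2-SVP in the gas phase.

How far apart do the two zeros lie? Counted from the complex of the two partners the barrier in electronic energy at B3LYP-D3(BJ)/def2-SVP in the gas phase is 7.7 kcal/mol higher than counted from the separated molecules. Keep basis-set superposition in mind: with a double-zeta basis, partners that sit close use each other's basis functions, so the complex and the saddle point both come out a few kcal/mol too low relative to the separated molecules.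

That leaves where the step leads. The blind forecast of -42.0 kcal/mol for the reaction energy in electronic energy between the separate, relaxed molecules of the two sides at ωB97M-V/def2-TZVP//B3LYP-D3(BJ)/def2-SVP in the gas phase lies 16.2 kcal/mol over the calculated value. The calculation arrives at a reaction energy of -58.2 kcal/mol between the separate, relaxed molecules of the two sides, in electronic energy at ωB97M-V/def2-TZVP//B3LYP-D3(BJ)/def2-SVP in the gas phase. The step also has a reaction energy of -51.7 kcal/mol between the minima at the two ends of the path, in electronic energy at ωB97M-V/def2-TZVP//B3LYP-D3(BJ)/def2-SVP in the gas phase. Next comes a reaction energy of -47.5 kcal/mol between the minima at the two ends of the path, in electronic energy at B3LYP-D3(BJ)/def2-SVP in the gas phase.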